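`c1cncc(C2(c3cccnc3)C[C:7](=[O+:9][O-:3])C2)c1`

A: Start with C7 in the reactant. It is a ring carbon with a methylene group on each side, and its third neighbour is O9.

B: What sits on O9?

A: Only O3, at the end of the chain. C7 is doubly bonded to O9, O9 carries a formal plus charge and O3 carries a formal minus charge.

B: And the rest of the molecule?

A: The two methylene groups link C7 to a quaternary ring carbon, and that carbon bears two pyridine rings. Each pyridine ring is attached at the carbon meta to its nitrogen. The carbocycle of the reactant is a four-membered ring.

B: Write the step down.

A: As drawn, it runs `c1cncc(C2(c3cccnc3)C[C:7](=[O+:9][O-:3])C2)c1>>c1cncc(C2(c3cccnc3)C[C:7]3(C2)[O:3][O:9]3)c1`. As drawn, from left to right, this step is a closure of a carbonyl oxide to a dioxirane.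

B: Which bonds change, then?

A: C7-O3 forms, and C7 is then joined to both oxygens, so a ring closes. C7-O9 drops to a single bond. C7 goes from three neighbours to four, and the product carries no formal charges.

B: What does the ring system of the product look like?

A: A three-membered ring of one carbon and two oxygens shares one carbon with the four-membered ring. The two pyridine rings stay on their quaternary carbon.

B: On what terms do we take the path?

A: What follows is electronic energy at B3LYP-D3(BJ)/def2-SVP in the gas phase, with each barrier counted from the minimum at the reactant end of the path, wherever nothing else is named. The bond orders are of Wiberg's kind, in the IAO basis and the charges are IAO charges.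

B: Take C7 and O3 at a point on the climb.

A: In the calculation, 4% of the way along the stretch of the path in which the bonds change, the electronic energy at B3LYP-D3(BJ)/def2-SVP in the gas phase lies 19.6 kcal/mol above the minimum at the reactant end of the path; C7-O3 measures 1.98 Å (bond order 0.36).

B: Where does the transition state lie?

A: The transition state lies at 7% of the stretch of the path in which the bonds change.

B: How high is it?

A: The calculation gives a barrier of 19.6 kcal/mol above the minimum at the reactant end of the path, in electronic energy at B3LYP-D3(BJ)/def2-SVP in the gas phase. Beside it stands a barrier of 16.9 kcal/mol above the minimum at the reactant end of the path, in electronic energy at ωB97M-V/def2-TZVP//B3LYP-D3(BJ)/def2-SVP in the gas phase.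

B: Is that transition state early or late?

A: Early or late is judged here by the bond order: the forming bond has come 12% of its way at the transition state (early under 40%, late over 60%), which makes it early; the place on the way, in per cent of the stretch, is a second measure.

B: Where along the stretch is C7-O3 half changed?

A: C7-O3 is half changed at 40% of the stretch of the path in which the bonds change. Along the path the bonds change in one stage.

B: What do C7 and O3 show further along the stretch?

A: 48% of the way along the stretch of the path in which the bonds change, the electronic energy at B3LYP-D3(BJ)/def2-SVP in the gas phase lies 11.8 kcal/mol above the minimum at the reactant end of the path; C7-O3 measures 1.74 Å (bond order 0.68). At 48% of that stretch the path is not yet at its end: the energy there lies 34.1 kcal/mol above the minimum at the product end of the path. The step has a -22.3 kcal/mol reaction energy between the minima at the two ends of the path, in electronic energy at B3LYP-D3(BJ)/def2-SVP in the gas phase.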